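We stand in front of two drawings and read them before anything else. The first molecule is `C=C/[CH:7]=[N+:1](\C)[CH2-:5]`. N1 carries a methyl group and sits between two carbons, with the formal positive charge on N1. C7 carries a vinyl group, and C5 is a bare methylene end with the formal negative charge. The second molecule is `C[C:8]#[C:9]CC#N`, a triple bond between C8 and C9, with a methyl group on C8 and a cyanomethyl group on C9.

Two ends meet two ends, so there are two ways to pair them. Path 1 is drawn as `C=C/[CH:7]=[N+:1](\C)[CH2-:5].C[C:8]#[C:9]CC#N>>C=C[C@H:7]1[N:1](C)[CH2:5][C:9](CC#N)=[C:8]1C`, and there C7-C8 and C5-C9 form. Path 2 is drawn as `C=C/[CH:7]=[N+:1](\C)[CH2-:5].C[C:8]#[C:9]CC#N>>C=C[C@@H:7]1[N:1](C)[CH2:5][C:8](C)=[C:9]1CC#N`, and there C7-C9 and C5-C8 form. Either way the product holds a ring of five atoms: N1, C5, C7 and the two carbons of the old triple bond. On both paths C7-N1 drops to a single bond and C8-C9 drops to a double bond. What differs is the neighbourhood in the ring. Path 1 puts the methyl-bearing C8 beside C7 and the cyanomethyl-bearing C9 beside C5, and path 2 swaps those two carbons.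

What would one expect from these drawings? The forecaster reasoned that the vinyl group would spread out the negative charge at C7. The forecaster judged that C5 would then be the more nucleophilic end. The forecaster thought, probably mistakenly, that the cyano group would pull electron density out of C9 more than out of C8; such an inductive pull tends to leave the far carbon, C8, the more electron-poor. From that doubtful premise the forecaster concluded that C9 would be slightly the more electrophilic carbon. Polarity alone should then join C5 to C9 and C7 to C8. The forecaster argued that the cyanomethyl group would be the larger substituent on the triple bond. Path 1 would then set the vinyl group and the cyanomethyl group on opposite sides of the forming ring. The forecaster expected that path 1 would have the lower barrier.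

For the energies, the setting, unless another is named: electronic energy, ωB97M-V/def2-TZVP//B3LYP-D3(BJ)/def2-SVP, the gas phase; a barrier is measured from the separated molecules. The blind forecast that path 1 would have the lower barrier does not hold: the barrier in electronic energy above the separated molecules at ωB97M-V/def2-TZVP//B3LYP-D3(BJ)/def2-SVP in the gas phase on path 2, -1.2 kcal/mol, and that on path 1, -1.1 kcal/mol, are about the same. Set side by side, the barrier in electronic energy above the separated molecules at ωB97M-V/def2-TZVP//B3LYP-D3(BJ)/def2-SVP in the gas phase of path 1 and that of path 2 lie 0.1 kcal/mol apart, which counts as about the same. Path 2 and path 1 lie too close to name a winner.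

Now we walk each path to its saddle point. By bond order is meant the Wiberg bond order in the IAO basis, by charge the IAO charge, at B3LYP-D3(BJ)/def2-SVP. We begin with the two forming bonds of the pairing C7-C8 and C5-C9. C7-C8 at the transition state of path 1, 2.60 Å, is longer than C5-C9, 2.34 Å. Turning to the other pairing, C5-C8 at the transition state of path 2, 2.36 Å, is shorter than C7-C9, 2.55 Å. And where do these structures stand along their paths? The transition state is early in both paths.

Next we look at the charges. At the end of the first molecule, the two paths are about the same in the charge on C7 and the charge on C5, all at the transition state. For the two carbons of the triple bond we take one path at a time. The calculation assigns a charge of -0.11 e on C9 at the transition state of path 1 and a charge of -0.06 e on C8. The same two atoms come to a charge of -0.11 e on C9 at the transition state of path 2 and a charge of -0.05 e on C8.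

Now the two products. The reaction energy in electronic energy between the separate, relaxed molecules of the two sides at ωB97M-V/def2-TZVP//B3LYP-D3(BJ)/def2-SVP in the gas phase on path 2, -85.6 kcal/mol, and that on path 1, -84.9 kcal/mol, are about the same. Lastly we return to the barriers. The barrier in electronic energy above the separated molecules at B3LYP-D3(BJ)/def2-SVP in the gas phase on path 2, -3.7 kcal/mol, and that on path 1, -3.6 kcal/mol, are about the same.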